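Let us start with what is drawn on the board. The diene is `C1CC1/[CH:8]=[CH:2]/[CH:4]=[CH2:3]`: C8 carries a cyclopropyl ring, a ring of three carbons, and is joined by a double bond to C2; C2 is joined by a single bond to C4, and C4 by a double bond to the methylene end C3. The partner is `O=[N+]([O-])[CH:1]=[CH2:7]`: the nitro group sits on C1, and C7 is a plain methylene end. In the product `O=[N+]([O-])[C@H:1]1[CH2:3][CH:4]=[CH:2][C@@H:8](C2CC2)[CH2:7]1` the two ends of each molecule are tied to each other, so a ring of six carbons closes, with the nitro group on C1 and the cyclopropyl ring on C8.

Now the bonds. C3-C1 forms and C8-C7 forms. C3-C4, C2-C8 and C1-C7 each drop to a single bond, while C4-C2 rises to a double bond. At the saddle point the reacting atoms form a ring of six atoms, and the approach we have located is the endo one. The nitro-bearing carbon meets the methylene end of the diene, and the cyclopropyl-bearing carbon meets the methylene end of the nitroalkene.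

Before any energy goes on the board we fix our convention: what follows is electronic energy at B3LYP-D3(BJ)/def2-SVP in the gas phase wherever nothing else is named, with each barrier counted from the separated molecules. All the stationary points were optimised at that level, and every other level is a single point on those structures.

What do we want to know? How high is the barrier at the geometry's own level? And by how much does the number differ when we change the basis set, or change to one of the other levels?

We take the shifts one level at a time, beginning with the same functional name and the other basis set. In electronic energy in the gas phase, the change from B3LYP-D3(BJ)/def2-SVP to B3LYP-D3(BJ)/def2-TZVP//B3LYP-D3(BJ)/def2-SVP raises the barrier, counted from the separated molecules, by 4.1 kcal/mol. Next on our list, in electronic energy in the gas phase, the change from B3LYP-D3(BJ)/def2-SVP to PBE0-D3(BJ)/def2-SVP//B3LYP-D3(BJ)/def2-SVP lowers the barrier, counted from the separated molecules, by 1.9 kcal/mol. Then come the two levels that share a name but differ in basis set. In electronic energy in the gas phase, the change from B3LYP-D3(BJ)/def2-SVP to M06-2X/6-31G(d)//B3LYP-D3(BJ)/def2-SVP raises the barrier, counted from the separated molecules, by 1.5 kcal/mol. For its companion, in electronic energy in the gas phase, the change from B3LYP-D3(BJ)/def2-SVP to M06-2X/6-311+G(d,p)//B3LYP-D3(BJ)/def2-SVP raises the barrier, counted from the separated molecules, by 2.9 kcal/mol. One level is left on the board, and there in electronic energy in the gas phase, the change from B3LYP-D3(BJ)/def2-SVP to ωB97M-V/def2-TZVP//B3LYP-D3(BJ)/def2-SVP raises the barrier, counted from the separated molecules, by 6.5 kcal/mol.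

With the shifts written down, we can put the barriers themselves beside them: on the geometries optimised at B3LYP-D3(BJ)/def2-SVP, the saddle point's and those of the minima on both sides, the barrier in electronic energy above the separated molecules in the gas phase comes to 8.6 kcal/mol at B3LYP-D3(BJ)/def2-SVP, 12.7 kcal/mol at B3LYP-D3(BJ)/def2-TZVP, 11.5 kcal/mol at M06-2X/6-311+G(d,p), 10.1 kcal/mol at M06-2X/6-31G(d), 6.7 kcal/mol at PBE0-D3(BJ)/def2-SVP and 15.1 kcal/mol at ωB97M-V/def2-TZVP.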